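For the bonds that have to be made and broken, start from the drawing: `C=C[C:2]#[N+:7][O-:6].C[C:5](C(F)(F)F)=[O:4]>>C=C[C:2]1=[N:7][O:6][C@:5](C)(C(F)(F)F)[O:4]1`. The step drawn here, read from left to right, is a 1,3-dipolar cycloaddition of a nitrile oxide to a carbonyl group. Two bonds have to be made, C2-O4 and O6-C5, and none is drawn as broken outright. One molecule, `C=C[C:2]#[N+:7][O-:6]`, is a nitrile oxide: C2 is triple-bonded to N7 and also bears a vinyl group, N7 carries a formal plus charge, and O6, bonded to N7, carries a formal minus charge. The other molecule, `C[C:5](C(F)(F)F)=[O:4]`, is a ketone: C5 is double-bonded to O4 and bears a methyl group and a trifluoromethyl group. C2-N7 is a double bond in the product, and O4-C5 drops to a single bond. Both formal charges are gone in `C=C[C:2]1=[N:7][O:6][C@:5](C)(C(F)(F)F)[O:4]1`, a neutral five-membered ring made up of C2, N7, O6, C5 and O4. In this ring C5 carries four different groups, O4, O6, the methyl group and the trifluoromethyl group, and it is a stereocentre, drawn as one enantiomer. The zero of every barrier is the separated molecules; the level is B3LYP-D3(BJ)/def2-SVP throughout, and the kind of energy is electronic; nothing was optimised in a solvent model: the gas-phase geometries are kept, and the energy in such a model is computed on them as they are. For this step the calculation gives a barrier of 5.2 kcal/mol in the gas phase and of 8.0 kcal/mol in a conductor-like polarizable continuum model of acetonitrile; the shift with the change of medium is +2.8 kcal/mol. Taking the 72 counted steps of the class together, eight of ten shifts lie from +2.3 kcal/mol to +3.5 kcal/mol, around a median of +2.8 kcal/mol; this step is one of the counted; it lies within that span. For a further step that belongs to this class, to get the barrier in the conductor-like model of acetonitrile, add 2.8 kcal/mol to the one in the gas phase, the margin being 0.7 kcal/mol, the farthest that the span runs from its median; no error of a continuum model is in that margin, only the spread of the shift. For the step at hand, 5.2 kcal/mol plus 2.8 kcal/mol gives 8.0 kcal/mol, the very value computed in the conductor-like model of acetonitrile, to the tenth; the barrier in the gas phase, left as it is, lies 2.8 kcal/mol from the value computed in the conductor-like model of acetonitrile.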